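At the reactant end of the path stands `C=[C:6]1[C-:5]=[NH+:7]C(=O)[CH:9]1N`, a five-membered ring. Read around the ring, C5 is a carbon with a formal negative charge, joined by a drawn double bond to the protonated nitrogen N7, which bears the formal positive charge. N7 is followed by a carbonyl carbon, and that carbon by C9, which carries the amino group and one hydrogen. C9 is bonded to C6, and C6 closes the ring back to C5 while holding a methylene group outside the ring through a double bond. The product is `C=[C:6]=[C:5]1[NH:7]C(=O)[CH:9]1N`, a four-membered ring. In it C9 is attached to C5, and C6 has left the ring and stands in a chain of two cumulated double bonds that ends at C5. The whole change is written `C=[C:6]1[C-:5]=[NH+:7]C(=O)[CH:9]1N>>C=[C:6]=[C:5]1[NH:7]C(=O)[CH:9]1N`.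

Comparison of the two drawings gives the list of events. C9-C5 forms. C9-C6 breaks. N7-C5 drops to a single bond, and C5-C6 rises to a double bond. C9 thus migrates from one carbon to its neighbour, and the reacting atoms C9, C5 and C6 form a ring of three atoms at the transition state. Three things remain open. How far has each of the two bonds at C9 come at a given place on the path? Do they change in step, or one after the other? How high is the climb?

Two conventions are needed for the walk along the path: bond orders are Wiberg bond orders in the IAO basis, and what follows is electronic energy at B3LYP-D3(BJ)/def2-SVP in the gas phase wherever nothing else is named, with each barrier counted from the minimum at the reactant end of the path. The place to look is C9 and its distances to the two carbons between which it moves. In the calculation, at 24% of the stretch of the path in which the bonds change the electronic energy at B3LYP-D3(BJ)/def2-SVP in the gas phase is 46.2 kcal/mol above the minimum at the reactant end of the path, with C9-C5 at 2.47 Å (bond order 0.11), C9-C6 at 2.09 Å (0.49). The same two distances are worth reading again beyond the top of the profile, where at 76% of that stretch the energy is 49.0 kcal/mol, with C9-C5 at 1.95 Å (bond order 0.54), C9-C6 at 2.42 Å (0.10). On the question of sequence, along the path C9-C5 lags behind C9-C6. The position of the saddle point is also settled by the computed path: the transition state lies at 59% of the stretch of the path in which the bonds change. What remains is the height of the climb. The migration of C9 costs a 55.0 kcal/mol barrier in electronic energy above the minimum at the reactant end of the path at B3LYP-D3(BJ)/def2-SVP in the gas phase. A single-point energy on the same geometries yields a 60.2 kcal/mol barrier in electronic energy above the minimum at the reactant end of the path at ωB97M-V/def2-TZVP//B3LYP-D3(BJ)/def2-SVP in the gas phase.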